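We begin with the groups around the reacting atoms in `C[C:1](C)(/[CH:2]=[CH:5]/c1cccc(Cl)c1)[S:4][C:6]#[N:8]>>C[C:1](C)=[CH:2][C@H:5](c1cccc(Cl)c1)[N:8]=[C:6]=[S:4]`. C1 carries two methyl groups and S4. S4 in turn carries the cyano group, made of C6 and N8. Next to C1 stands C2, double-bonded to C5, and C5 holds a hydrogen and the ring with its meta chlorine. Reading across the arrow, N8-C5 forms and S4-C1 breaks. C1-C2 rises to a double bond, C2-C5 drops to a single bond, C6-S4 rises to a double bond, and C6-N8 drops from a triple to a double bond. C1, C2, C5, N8, C6 and S4 make up a ring of six atoms at the transition state.

The step drawn here, read from left to right, is a [3,3]-sigmatropic rearrangement of an allylic cyanate or thiocyanate to an isocyanate or isothiocyanate.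

What should we make of this from the drawing alone? The forecaster reasoned that bond reorganization in the ring would set the barrier. Sulfur on a carbon bearing two methyl groups should make S4-C1 a weak bond. A benzylic C5 should stabilize partial positive character at that carbon. The meta chlorine should neither help nor hurt much. The forecaster concluded that these features would favour the step.

The overall energy is a separate question. The forecaster reasoned that the product would trade a styrene-type conjugated alkene for an unconjugated one at a small cost. It argued that the isothiocyanate linkage would be substantially more stable than the thiocyanate arrangement. That gain should outweigh the cost, and the forecaster expected a downhill step.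

Let us fix our terms: unless something else is named, an energy here is an electronic energy at ωB97M-V/def2-TZVP on geometries from B3LYP-D3(BJ)/def2-SVP in the gas phase and a barrier is counted from the reactant at its lowest located minimum.

For the height of the saddle point we find a barrier that comes to 23.3 kcal/mol above the reactant at its lowest located minimum, in electronic energy at ωB97M-V/def2-TZVP//B3LYP-D3(BJ)/def2-SVP in the gas phase. The blind forecast of 22.0 kcal/mol for the barrier in electronic energy above the reactant at its lowest located minimum at ωB97M-V/def2-TZVP//B3LYP-D3(BJ)/def2-SVP in the gas phase came out 1.3 kcal/mol too low, which counts as a hit.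

Now we walk through the kinds of energy on the board. Next comes a barrier that comes to 22.6 kcal/mol above the reactant at its lowest located minimum, in electronic energy with zero-point energy at ωB97M-V/def2-TZVP//B3LYP-D3(BJ)/def2-SVP in the gas phase.

By the enthalpy of activation we mean the enthalpy of the saddle point minus that of the reactant. We write down a barrier that comes to 22.4 kcal/mol above the reactant at its lowest located minimum, in enthalpy at ωB97M-V/def2-TZVP//B3LYP-D3(BJ)/def2-SVP in the gas phase. Beside it goes a barrier that comes to 22.9 kcal/mol above the reactant at its lowest located minimum, in free energy (harmonic, 1 atm) at ωB97M-V/def2-TZVP//B3LYP-D3(BJ)/def2-SVP in the gas phase. Changing the standard state, we have a barrier that comes to 22.9 kcal/mol above the reactant at its lowest located minimum, in free energy (harmonic, 1 M) at ωB97M-V/def2-TZVP//B3LYP-D3(BJ)/def2-SVP in the gas phase. The low modes enter with a barrier that comes to 22.6 kcal/mol above the reactant at its lowest located minimum, in free energy (low modes after Grimme, 1 atm) at ωB97M-V/def2-TZVP//B3LYP-D3(BJ)/def2-SVP in the gas phase. The final entry in this column is a barrier that comes to 22.6 kcal/mol above the reactant at its lowest located minimum, in free energy (low modes after Grimme, 1 M) at ωB97M-V/def2-TZVP//B3LYP-D3(BJ)/def2-SVP in the gas phase.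

From where do we count? The minimum at the reactant end of the path is a starting point of its own, and from it we have a barrier that comes to 23.3 kcal/mol above the minimum at the reactant end of the path, in electronic energy at ωB97M-V/def2-TZVP//B3LYP-D3(BJ)/def2-SVP in the gas phase.

Now to where the step leads. The calculation gives a -1.7 kcal/mol reaction energy between the minima at the two ends of the path, in electronic energy at ωB97M-V/def2-TZVP//B3LYP-D3(BJ)/def2-SVP in the gas phase. We also record a -1.7 kcal/mol reaction energy between the reactant and the product, each at its lowest located minimum, in electronic energy at ωB97M-V/def2-TZVP//B3LYP-D3(BJ)/def2-SVP in the gas phase. We add a -7.7 kcal/mol reaction energy between the minima at the two ends of the path, in electronic energy at B3LYP-D3(BJ)/def2-SVP in the gas phase. The blind forecast of -9.0 kcal/mol for the reaction energy in electronic energy between the reactant and the product, each at its lowest located minimum at ωB97M-V/def2-TZVP//B3LYP-D3(BJ)/def2-SVP in the gas phase came out 7.3 kcal/mol too low.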